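How far along its path does the saddle point of the step `COc1ccc(/[CH:2]=[N+:4](/C)[O-:9])cc1.FC(F)(F)[C:8]#[CH:6]>>COc1ccc([C@H:2]2[N:4](C)[O:9][C:8](C(F)(F)F)=[CH:6]2)cc1` lie, and where does that place it among the steps of its class?

Two new bonds have to be made: C2-C6 forms, and O9-C8 forms. No bond breaks outright in the drawing. C2-N4 drops to a single bond, and C6-C8 drops to a double bond. N4-O9 is drawn as a single bond in the nitrone and in the product.

The step drawn here, read from left to right, is a 1,3-dipolar cycloaddition of a nitrone to an alkyne.

The nitrone is `COc1ccc(/[CH:2]=[N+:4](/C)[O-:9])cc1`. Its carbon C2 carries one hydrogen and a para-methoxyphenyl group, and a double bond joins it to N4. The nitrogen N4 carries a methyl group and the oxygen O9; as drawn, N4 has a formal positive charge and O9 a formal negative charge. The methoxy group stands on the benzene ring, para to the ring carbon bonded to C2. The alkyne is `[CH:6]#[C:8]C(F)(F)F`, with a triple bond between C6 and C8. C6 is the terminal carbon and carries one hydrogen. C8 carries a trifluoromethyl group, whose three fluorine atoms sit on the carbon attached to C8.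

The nitrone's three-atom unit runs C2, N4, O9, so its two ends are C2 and O9. Each end meets one alkyne carbon. In the step as drawn, C2 joins C6, the carbon bearing hydrogen, and O9 joins C8, the carbon bearing the trifluoromethyl group. At the saddle point the reacting atoms C2, N4, O9, C8 and C6 form a ring of five atoms.

The product is `COc1ccc([C@@H:2]2[CH:6]=[C:8](C(F)(F)F)[O:9][N:4]2C)cc1`. Its five-membered ring runs from C2 to N4, O9, C8, C6 and back to C2. N4 keeps its methyl group, and neither N4 nor O9 bears a formal charge there. C2 keeps its hydrogen and its para-methoxyphenyl group and is a stereocentre, drawn with one configuration. C8 keeps the trifluoromethyl group and stands next to O9, C6 keeps its hydrogen, and a double bond joins C6 and C8.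

How far have C2-C6 and O9-C8 come at the saddle point?

A bond's progress is the share made of its change in Wiberg bond order from end to end of the path; the energies, electronic, in the gas phase, at B3LYP-D3(BJ)/def2-SVP, count from the complex of the two partners. The barrier comes to 14.1 kcal/mol, the reaction energy to -39.1 kcal/mol. The saddle point in numbers: C2-C6 2.22 Å (bond order 0.33) and O9-C8 2.02 Å (bond order 0.35). At the saddle point the two forming bonds have come 33% of their way on the mean; its class, 223 steps computed alike, has a median of 31%, with eight of ten from 28% to 33%: this step lies at the upper edge of that span. Halved at the median of their reaction energies, -43.3 kcal/mol, these steps show a median of 29% at the saddle points of the more downhill half and of 32% in the other half: in this class the bonds have come less far at the saddle points of the more downhill steps; this step is of the less downhill half. From class to class: of the 87 classes computed alike, the third whose median reaction energies are the most downhill (-107.9 kcal/mol to -31.5 kcal/mol) has its classes' saddle points at a median of 27%, the middle third 39%, the third at the uphill end (-9.5 kcal/mol to +39.7 kcal/mol) 51%; this step's class, at -43.3 kcal/mol, is of the first third; for related steps textbooks know this direction, the more downhill the earlier the saddle point, as the Hammond postulate.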